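What could a forecaster see before any calculation? The drawn structures and the bonds that change, and nothing more: the numbers stayed out of reach. So the first thing to ask is what those drawings really contain. The step as drawn is `C/[N+:2]([CH2-:7])=[CH:9]\C.C1CC1[C:1]#[CH:8]>>C[N:2]1[CH2:7][CH:8]=[C:1](C2CC2)[C@@H:9]1C`. The step drawn here, read from left to right, is a 1,3-dipolar cycloaddition of an azomethine ylide to an alkyne. Partner A is `[CH2-:7]/[N+:2](C)=[CH:9]/C`, which bears N2, C7 and C9, and partner B is `[CH:8]#[C:1]C1CC1`, which bears C1 and C8.

Read atom by atom, partner A has N2 between C7 and C9. N2 also bears a methyl group, C9 bears a methyl group and a hydrogen, and C7 is a methylene end. Partner B has a terminal triple bond: C8 carries a hydrogen and C1 carries the cyclopropyl group. What must happen can be read off the product. C9-C1 forms and C7-C8 forms, and a five-membered ring closes through N2, C7, C8, C1 and C9. C9-N2 drops to a single bond. C1-C8, a triple bond on the left, is a double bond on the right. That much is certain. Everything beyond it, a height and a geometry, had to be reasoned from the drawings.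

The forecaster reasoned that an ylide with only alkyl groups would be a strong electron donor with a high-lying filled orbital. The forecaster judged that the alkyne would be a mild donor and otherwise unpolarized. The forecaster concluded that neither partner was activated and that the interaction would be not very polar. From that the forecaster inferred a definite figure for the free-energy barrier above the complex.

The forecaster reasoned that the two forming bonds would be unequal. The methylene end C7 was thought to carry more of the negative charge. The forecaster expected it to pair with the terminal carbon C8 in the shorter contact. It expected C9-C1 to be the longer contact at the transition state, since C9 carried a methyl group and C1 the cyclopropyl group. The forecaster reasoned that closing the ring onto the alkyne would be strongly exothermic. It expected an early transition state on that account, with both forming bonds still long.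

Three things now have to be known: how high the crossing stands, how long the two contacts are there, and how much bond those contacts amount to. Is there a single crossing at all, or does an intermediate sit on the way? The path runs in one stage, and the crossing shows a single imaginary frequency of 246i cm-1.

How high is it? Before any height can be named, the ground has to be fixed: unless something else is named, barriers are counted from the complex of the two partners and given in free energy (low modes after Grimme, 1 M), in the gas phase, at ωB97M-V/def2-TZVP//B3LYP-D3(BJ)/def2-SVP. The calculation gives a barrier of 5.6 kcal/mol at ωB97M-V/def2-TZVP//B3LYP-D3(BJ)/def2-SVP in the gas phase, in free energy (low modes after Grimme, 1 M), above the complex of the two partners. The blind forecast of 17.0 kcal/mol for the barrier in free energy (low modes after Grimme, 1 M) above the complex of the two partners at ωB97M-V/def2-TZVP//B3LYP-D3(BJ)/def2-SVP in the gas phase came out 11.4 kcal/mol too high.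

What separates the two ends of the path? Computed from end to end, the step has a reaction energy of -74.4 kcal/mol at ωB97M-V/def2-TZVP//B3LYP-D3(BJ)/def2-SVP in the gas phase, in free energy (low modes after Grimme, 1 M), between the minima at the two ends of the path.

Now the geometry. Take the contact between C9 and C1: the optimised structure has C9-C1 measuring 2.58 Å at the transition state. The forecast of 2.35 Å for C9-C1 came out 0.23 Å too short. Then the contact between C7 and C8: the same structure has C7-C8 measuring 2.54 Å. The forecast of 2.15 Å for C7-C8 came out 0.39 Å too short. The finished ring has C9-C1 measuring 1.53 Å at the product end of the path and C7-C8 measuring 1.51 Å.

How much bond is present at those distances? A distance needs a measure of bonding beside it. The charges are IAO charges and the bond orders are of Wiberg's kind, in the IAO basis, at B3LYP-D3(BJ)/def2-SVP. In those terms the new contacts show a bond order of 0.16 for C9-C1 at the transition state and a bond order of 0.19 for C7-C8. Among the bonds already present in the partners, the structure shows a bond order of 1.35 for C9-N2, a bond order of 2.65 for C1-C8 and a bond order of 1.33 for C7-N2.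

How do the two new bonds stand against their own whole change? C9-C1 stands at 15% of its change in bond order, and C7-C8 stands at 17% of its change in bond order. The two forming bonds have made 16% of their change in bond order on average. Does one bond stand apart from the other? At the transition state, C7-C8 and C9-C1 are about equally far along, with a synchronicity of 0.94 at the transition state. In the motion across the crossing, C9-C1 makes up 41% of the stretching of the two forming bonds in the imaginary mode, and C7-C8 makes up 59% of the stretching of the two forming bonds in the imaginary mode.

Where on the path, then, does the crossing stand? The blind forecast that the transition state would be early holds: the transition state is early.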